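How far can the median of a class stand in for the barrier of a single reaction that belongs to it? The case taken up to put that question is the cleavage of one ring into two fragments, written with its labels as `C[N:9]1[C:4](=O)[CH2:2]/[C:1]1=C\N>>O=[C:4]=[CH2:2].C[N:9]=[C:1]=CN`.

The reactant `C[N:9]1[C:4](=O)[CH2:2]/[C:1]1=C\N` holds a ring of four atoms, N9, C4, C2 and C1. N9 bears a methyl group, C4 bears the oxygen, C2 is a methylene carbon, and C1 carries the exocyclic double bond that ends in the amino group. The products are `O=[C:4]=[CH2:2]` and `C[N:9]=[C:1]=CN`. Reading the two sides against one another, C2-C1 breaks and N9-C4 breaks. C2-C4 rises to a double bond, and N9-C1 rises to a double bond as well. The reacting atoms form a ring of four at the transition state.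

To which set of reactions does this one belong, and over which of them are the statistics counted? What makes these reactions one class: C2-C1 and N9-C4 break, and C2-C4 and N9-C1 change their bond order; one reactant molecule; the RGD1 data set, computed anew at B3LYP-D3(BJ)/def2-SVP. Nothing else is shared by rule. The numbers of the class are counted over the 40 reactions of this class from the RGD1 data set that we have computed anew, each with a path of our own that joins its two ends.

Before a number of that kind is used, the convention has to be fixed: energies are given in electronic energy at ωB97M-V/def2-TZVP//B3LYP-D3(BJ)/def2-SVP in the gas phase, unless something else is named, and a barrier is counted from the minimum at the reactant end of the path. How close does such a card come when it is tested on its own entries? The test yields a mean absolute error of 11.5 kcal/mol for the card's own estimate of the barrier in electronic energy (the median of the other members), each member left out in turn. The anchor itself is a median barrier of the class of 51.0 kcal/mol in electronic energy above the minimum at the reactant end of the path. Beside it stands a median reaction energy of the class of 22.0 kcal/mol in electronic energy.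

What does the card then say for the present ring? Here the class card's estimate of 50.1 kcal/mol for the barrier in electronic energy above the minimum at the reactant end of the path at ωB97M-V/def2-TZVP//B3LYP-D3(BJ)/def2-SVP in the gas phase, made without this reaction, came out 27.2 kcal/mol too low. That figure is an estimate from other reactions and is distinct from a calculation of this one. For the reaction itself, the located saddle point corresponds to a barrier of 77.3 kcal/mol in electronic energy above the minimum at the reactant end of the path at ωB97M-V/def2-TZVP//B3LYP-D3(BJ)/def2-SVP in the gas phase. The two ends of the path are separated by a reaction energy of 45.2 kcal/mol in electronic energy between the minima at the two ends of the path at ωB97M-V/def2-TZVP//B3LYP-D3(BJ)/def2-SVP in the gas phase. Which feature of this reactant goes with these values is a question that remains open.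

The lengths of the two breaking bonds can be treated in the same manner. Across the class the calculations give a median C2-C1 length of 1.87 Å at the transition states of the class and a 90th-percentile C2-C1 length of 2.57 Å. For the other bond the spread is marked by a 10th-percentile N9-C4 length of 1.61 Å and a 90th-percentile N9-C4 length of 2.51 Å. Applied to this reaction, the class card's estimate of 1.85 Å for C2-C1 at the transition state, made without this reaction, came out 0.49 Å too short. Likewise, the class card's estimate of 2.26 Å for N9-C4 at the transition state, made without this reaction, came out 0.63 Å too long. The optimised saddle point has 2.34 Å for C2-C1 and 1.63 Å for N9-C4 at the transition state. How far has either bond changed there? On the measure used, the bond orders are of Wiberg's kind, in the IAO basis, at B3LYP-D3(BJ)/def2-SVP. By that measure, at the transition state, C2-C1 is further along than N9-C4, and this is a central transition state.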